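How far apart do two kinds of calculation put the barrier of a step like this one, and what do I allow for on the next step of its sort?

Start with the reaction as drawn: `O/[C-:7]=[NH+:5]/C1CC1.C[CH3:4]>>C[CH2:4][CH:7](O)[NH:5]C1CC1`. What is called its class here: steps of two public data sets, computed anew, whose bonds form, break and change in order between the same elements and in the same pattern as this one's.

Look at what sits on the reacting atoms. One reactant holds C7 and N5. C7 carries a hydroxyl group and no hydrogen, and a double bond joins it to N5. C7 bears a formal negative charge and N5 a formal positive charge. N5 also carries one hydrogen and a cyclopropyl group. That cyclopropyl group is a three-membered carbon ring, drawn unchanged on both sides of the arrow. The other reactant is ethane. Its reacting carbon, C4, carries a methyl group and three hydrogens, and H4 is one of those three.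

Now the changes between these atoms. Two bonds form and one breaks. The C4-H4 bond breaks. H4 goes to C7 in the new C7-H4 bond, and C4 joins that same carbon in the new C7-C4 bond. C7-N5 drops to a single bond. At the saddle point, C7, C4 and H4 make up a three-membered ring, and C7-N5 lies outside that ring. The hydroxyl group on C7 and the methyl group on C4 are carried through unchanged. In the product the formal charges are gone, and C7 bears the hydroxyl group, the former H4, N5 and the ethyl group built on C4.

Electronic energies in the gas phase, barriers from the separated molecules; both levels on geometries from B3LYP-D3(BJ)/def2-SVP. This step's barrier is 44.5 kcal/mol at M06-2X/def2-TZVP and 46.7 kcal/mol at ωB97M-V/def2-TZVP: it moves by +2.2 kcal/mol. The class's own record, 48 steps computed alike: a median move of +1.0 kcal/mol, eight of ten from +0.1 kcal/mol to +1.9 kcal/mol: this step lies over the upper end of that span. Add the class's median to a barrier at M06-2X/def2-TZVP: in eight of ten or more of these steps the sum lay within 0.9 kcal/mol of the barrier at ωB97M-V/def2-TZVP; on a next step of the class allow for as much. On this step itself 44.5 kcal/mol with the median added gives 45.5 kcal/mol, 1.2 kcal/mol from the 46.7 kcal/mol at ωB97M-V/def2-TZVP: outside that allowance; without the median added the miss is 2.2 kcal/mol; this step is itself among the 48 steps counted.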